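`C[B:7](C)[O:8][C:1](C1OCCO1)=[CH2:3].[CH2:9]=[O:6]`

The ring to watch has six atoms, B7, O8, C1, C3, C9 and O6, and they are spread over the two molecules on the left of the reaction as drawn: `C[B:7](C)[O:8][C:1](C1OCCO1)=[CH2:3].[CH2:9]=[O:6]>>C[B:7](C)[O:6][CH2:9][CH2:3][C:1](C1OCCO1)=[O:8]`. The step drawn here, read from left to right, is an aldol addition of a boron enolate to an aldehyde over a ring of six in which boron passes from the enolate's oxygen to the aldehyde's.

The first molecule on the left is the boron enolate `[CH2:3]=[C:1]([O:8][B:7](C)C)C1OCCO1`. Its carbon-carbon double bond runs between C1 and C3, and C3 is a plain methylene end. O8 sits on C1 and links it to B7, and B7 carries two methyl groups. C1 also carries a dioxolane ring, attached through the ring carbon that stands between the two ring oxygens. The second molecule on the left is formaldehyde, `[CH2:9]=[O:6]`, whose C9 is double-bonded to O6 and has hydrogens as its other two substituents.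

The right side has one molecule, the ketone `C[B:7](C)[O:6][CH2:9][CH2:3][C:1](=[O:8])C1OCCO1`. Its carbonyl group is C1 and O8, and the dioxolane ring is attached directly to that carbonyl carbon. A two-carbon chain, C3 then C9, leads from C1 to O6, and O6 now holds the dimethylboron group. C3-C9 forms, which joins the methylene end of the enolate to the carbon of formaldehyde. B7-O6 forms and O8-B7 breaks. C1-O8 rises to a double bond, while C3-C1 and O6-C9 each drop to a single bond.

Throughout this class two molecules become one; each reaction energy is the difference between the separate, relaxed molecules of the two sides: what the product side has, less what the reactant side has; energies, geometries and harmonic frequencies alike come from B3LYP-D3(BJ)/def2-SVP, gas phase; each species counts as an ideal gas at 1 atm, 298.15 K; what is called the entropy term is minus the temperature times the change of entropy: plus where entropy is lost, minus where it is gained. This step's reaction energy is -33.6 kcal/mol in electronic energy and -17.3 kcal/mol in free energy: a correction of +16.3 kcal/mol. By itself the entropy term is +12.5 kcal/mol: of two molecules' translation and rotation only one molecule's is left in the product; zero-point energy and thermal enthalpy account for the other +3.8 kcal/mol of the correction. For the 30,148 computed steps of whatever class in which two molecules become one, the largest with 28 non-hydrogen atoms, the median of the corrections is +18.1 kcal/mol and four in five fall between +16.0 kcal/mol and +19.8 kcal/mol; where no class is known, the rule by the count of molecules serves: add 18.1 kcal/mol to the electronic reaction energy and keep a margin of 2.1 kcal/mol. That count is mostly of cycloadditions, though, and a whole class of any kind can lie outside its margin, often at about 15 kcal/mol. Among 70 counted steps of this class the median correction is +16.3 kcal/mol; +15.0 kcal/mol to +16.9 kcal/mol holds four in five; this step lies inside that range. With the class known, add 16.3 kcal/mol to a further step's electronic reaction energy to get the one in free energy, with a margin of 1.3 kcal/mol, that range's farthest reach from its median, which covers at least four in five of the counted steps; such a margin covers the correction alone and says nothing of how accurate either reaction energy is. Here the rule by the count of molecules yields -15.5 kcal/mol and the calculation -17.3 kcal/mol: a gap of 1.8 kcal/mol, inside that rule's margin of 2.1 kcal/mol. The class's rule on this step: -33.6 kcal/mol plus 16.3 kcal/mol gives -17.3 kcal/mol, which is the computed value to the tenth; here the class's rule comes nearer.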